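`C=C1C(=O)O[C@H](C[C:2](C)=[O:6])[C@@H]1CC1=C(C)CCC1=O.[IrH+:7]<-1<-2<-3<-45(<-[c]6(C)[c]4([c]1([c]2([c-]63C)C)C)C)<-[NH2:1]CC[N:5]5S(C)(=O)=O>>C=C1C(=O)O[C@H](C[C@@H:2](C)[OH:6])[C@@H]1CC1=C(C)CCC1=O.[Ir+:7]<-1<-2<-3<-45([NH:1]CC[N:5]5S(=O)(C)=O)<-[c]5([c]1([c-]4(C)[c]3([c]52C)C)C)C`. The drawing opens at the methylene carbon on a five-membered lactone ring. The ring carbon bonded to the lactone oxygen bears a methylene link to the ketone carbon C2, which holds a methyl group and the oxygen O6; the neighbouring ring carbon carries a second methylene link to a methylated cyclopentenone. The partner is a complex in which Ir7 holds the hydride H7, with H1 on the amine nitrogen N1. At the start Ir7 bears pentamethylcyclopentadienyl and a mesylated ethylenediamine. An arrow in the drawing shows a ligand atom that lends electrons to the metal, and neighbouring carbons with arrows are held side-on as one unit. The whole is neutral, as the charges drawn on the metal and on its ring cancel. The source of the structures and energies is a neural network potential, OrbMol v2. At the start and at the end the two drawn molecules form one complex. What happens here is the reduction of a carbonyl group by an iridium hydride and the amine bound beside it. In the drawing C2-H7 and O6-H1 form while Ir7-H7 and N1-H1 break.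

The forecaster had the structures, the type of step, the method and a remark on the start, but no number. The forecaster read the saturated half-sandwich centre as a hydride donor: the electron-rich methylated ring made H7 strongly hydridic, while the sulfonyl group on N5 drew charge away, tempered that hydride and made H1 on N1 acidic enough to reach O6 readily. It took the start for a hydrogen-bonded complex, already organised for the transfer, and the methyl ketone at C2 for a moderate electrophile with little hindrance, the alkene and the enone being spectators. It pictured one concerted, asynchronous step led by the hydride, with H1 staying largely on N1 and shifting late as O6 grew alkoxide-like. With charge separation held in check by this proton coupling, it committed to a modest barrier. It judged the final amido complex stabilised by nitrogen donation to the metal and by the alcohol held at N1, and the bonds lost roughly repaid by those gained, which left the step slightly uphill. At the transition state it pictured Ir7-H7 only moderately stretched and C2-H7 still long.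

OrbMol v2 approximates ωB97M-V/def2-TZVPD; a small network trained at that level on similar steps corrected the electronic energies. Zero-point energy is left out of the electronic energies, and a hydrogen moves in this step. The measure is gas-phase electronic energy, from the starting minimum. The step has a barrier of 25.7 kcal/mol. Only one starting conformer and arrangement of the partners was followed. The second minimum sits 4.6 kcal/mol above the first, and the profile gives 21.1 kcal/mol for the reverse step. For the barrier the forecast came to 10.0 kcal/mol, 15.7 kcal/mol too low. For the end minus the start the forecast was 1.0 kcal/mol, 3.6 kcal/mol too low.

At the transition state the hydride lies nearer to carbon than to the metal but still bridges both, and the proton is on the move. Ir7-H7 runs from 1.60 Å in the starting form to 1.85 Å at the top of the barrier, and C2-H7 is 1.28 Å at the top of the barrier and 1.10 Å in the final form. The angle Ir7-H7-C2 measures 147° at the top of the barrier. In the starting form N1-H1 is 1.02 Å, at the top of the barrier 1.22 Å; O6-H1 is 0.97 Å in the final form. The saddle-point length of O6-H1 is left out, as the method fixes it less well. The final drawing carries a secondary alcohol at C2 and an amido nitrogen N1 on Ir7. O6-C2 is 1.22 Å in the starting form, 1.33 Å at the top of the barrier and 1.43 Å in the final form. Ir7-N1 moves from 2.15 Å through 2.09 Å at the top of the barrier to 1.93 Å. At the top of the barrier Ir7-N5 is 2.09 Å; it is 2.11 Å in the starting form and 2.05 Å in the final form. The guess for Ir7-H7 in the transition structure, 1.71 Å, lay 0.14 Å too short, and the forecast of 1.58 Å for C2-H7 in the transition state ended up 0.30 Å too long.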